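`C[S@@:6](=[O:7])[S:5][CH2:4]c1cccc(F)c1`

H4-O7 has to form, H4-C4 has to break and S5-S6 has to break in the reaction `C[S@@:6](=[O:7])[S:5][CH2:4]c1cccc(F)c1>>C[S:6][OH:7].Fc1cccc([CH:4]=[S:5])c1`. The reactant is a chain: C4 carries H4 and the fluorophenyl ring and is bonded to S5, S5 is bonded to S6, and S6 carries a methyl group and the doubly bonded O7. H4 therefore has to pass from C4 to O7. As drawn, C4-S5 rises to a double bond and S6-O7 drops to a single bond. S6 departs with its methyl group, O7 and H4 as `C[S:6][OH:7]`, and C4 and S5 stay with the ring as `Fc1cccc([CH:4]=[S:5])c1`. As drawn, from left to right, this step is a syn elimination of a thiosulfinate over five centres, giving a thiocarbonyl compound and a sulfenic acid. The reacting atoms C4, S5, S6, O7 and H4 form a ring of five atoms at the transition state.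

Energies and bond orders now come into play. Unless something else is named, an energy here is an electronic energy at B3LYP-D3(BJ)/def2-SVP in the gas phase and a barrier is counted from the minimum at the reactant end of the path. Bond orders are Wiberg bond orders in the IAO basis. The atoms to watch along the path are H4 between C4 and O7, and the pair S5 and S6. At 3% of the stretch of the path in which the bonds change, the electronic energy at B3LYP-D3(BJ)/def2-SVP in the gas phase is 3.4 kcal/mol above the minimum at the reactant end of the path, with H4-O7 at 1.91 Å (bond order 0.07), H4-C4 at 1.11 Å (0.86), S5-S6 at 2.33 Å (0.69).

Where does the transition state lie? The transition state is reached at 48% of the stretch of the path in which the bonds change. The same three bonds, H4-O7, H4-C4 and S5-S6, are the ones to read there. At 48% of the stretch of the path in which the bonds change, the electronic energy at B3LYP-D3(BJ)/def2-SVP in the gas phase is 13.8 kcal/mol above the minimum at the reactant end of the path, with H4-O7 at 1.24 Å (bond order 0.44), H4-C4 at 1.36 Å (0.44), S5-S6 at 2.55 Å (0.44). At 48% of that stretch the path is not yet at its end: the energy there lies 10.5 kcal/mol above the minimum at the product end of the path. The calculation gives a reaction energy that comes to 3.3 kcal/mol in electronic energy between the minima at the two ends of the path at B3LYP-D3(BJ)/def2-SVP in the gas phase.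

How high is the barrier of the step? The step has a 13.8 kcal/mol barrier in electronic energy above the minimum at the reactant end of the path at B3LYP-D3(BJ)/def2-SVP in the gas phase, and beside it stands a 24.3 kcal/mol barrier in electronic energy above the minimum at the reactant end of the path at ωB97M-V/def2-TZVP//B3LYP-D3(BJ)/def2-SVP in the gas phase.

Do H4-C4 and H4-O7 change together or one after the other? Along the path H4-C4 and H4-O7 change together. For each of the three drawn bonds, the midpoint of its change can be located. H4-C4 reaches half of its change at 47% of the stretch of the path in which the bonds change, and H4-O7 reaches half of its change at 48% of that stretch. S5-S6 reaches half of its change at 49% of that stretch.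

Which of H4-C4 and H4-O7 has come further at the transition state? At the transition state, H4-C4 and H4-O7 are about equally far along.

How far have the three forming and breaking bonds come as a group at that point? At the transition state the three forming and breaking bonds stand, on average, at 51% of their change in bond order; under 40% counts as early and over 60% as late, so it is central; the per cent of the stretch measures something else, the place on the way. Oxidised sulfur needs a larger basis than def2-SVP. This step's reaction energy is better taken from ωB97M-V/def2-TZVP, which on the same geometries gives +14.3 kcal/mol.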